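Begin with me at the reactant end of the path, where both molecules still have every bond as drawn. Here is the whole step: `CC[N+:5](=[CH2:1])[O-:4].CO[C:6]#[CH:8]>>CC[N:5]1[CH2:1][C:6](OC)=[CH:8][O:4]1`. As drawn, from left to right, this step is a 1,3-dipolar cycloaddition of a nitrone to an alkyne.

What do you have in front of you? On the left stands the nitrone `CC[N+:5](=[CH2:1])[O-:4]`. Three of its atoms take part, in a chain that runs from the methylene end C1 through N5 to O4. C1 is doubly bonded to N5, N5 carries the formal positive charge, and O4 carries the formal negative charge. What else sits on these atoms? N5 bears an ethyl group, C1 bears two hydrogens, and O4 bears nothing further.

Its partner is the alkyne `CO[C:6]#[CH:8]`. Two of its atoms take part, C6 and C8, joined by a triple bond. Which groups do they bear? C6 bears a methoxy group, attached through the oxygen of that group, and C8 bears a single hydrogen. The two ends of the triple bond therefore differ as drawn: one carries a substituent, and the other is a terminal carbon.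

Now read across to the right, to `CC[N:5]1[CH2:1][C:6](OC)=[CH:8][O:4]1`. Which new bonds do you find? There are two. C1-C6 forms, joining the methylene end of the nitrone to the alkyne carbon with the methoxy group. O4-C8 forms, joining the oxygen of the nitrone to the alkyne carbon with the hydrogen. What becomes of the multiple bonds? C1-N5 drops to a single bond. C6-C8, triple on the left, is a double bond on the right.

And the groups? Each stays where it was: the ethyl group on N5, the methoxy group on C6, the hydrogen on C8. The formal charges on N5 and O4 are gone from the drawing, and every atom of the two partners is still present in the one product. A ring closes through N5, C1, C6, C8 and O4. At the saddle point of this path, the reacting atoms form a ring of five atoms.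

At B3LYP-D3(BJ)/def2-SVP in the gas phase: electronic energies, counted from the complex of the two partners; a bond's progress is the share made of its change in Wiberg bond order between the path's two ends. The barrier comes to 15.9 kcal/mol, the reaction energy to -45.8 kcal/mol. The saddle point has C1-C6 at 2.11 Å (bond order 0.35) and O4-C8 at 2.25 Å (bond order 0.28). The 223 steps of its class, computed alike, have a median of 31% for how far the two forming bonds have come at the saddle point, and eight of ten lie between 28% and 33%; here it is 31% on the mean: this step lies inside that span. Cut in two at their median reaction energy, -43.3 kcal/mol, these steps part so: the more downhill half has its saddle points at a median of 29%, the other half at 32%: in this class the bonds have come less far at the saddle points of the more downhill steps; this step is of the more downhill half. Beside two other classes computed alike, from the most downhill on, each with its median reaction energy and the median of how far the bonds have come at its saddle points: this step's own class, 223 steps: -43.3 kcal/mol, 31%; 90 steps of the kind a [3,3]-sigmatropic rearrangement of an allylic imidate to an amide (the Overman type): -19.1 kcal/mol, 45%; 409 steps of the kind a retro-hetero-Diels-Alder loss of carbon dioxide from a 3,6-dihydro-2-pyranone to a diene: -0.4 kcal/mol, 53%. A next step of this step's class has 3 points to allow for around the class's median: eight of ten or more of its steps keep within that; less far the more downhill that next step is.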